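Groups first, from the drawing: `C=C[C:1](C(=O)OC)=[N+:4]=[N-:5].FC(F)[C:7]#[CH:8]>>C=C[C@:1]1(C(=O)OC)[N:4]=[N:5][CH:8]=[C:7]1C(F)F`. C1 bears the vinyl group and the ester group, C7 bears the difluoromethyl group and C8 bears a hydrogen. N4 sits between C1 and N5, and N5 is the terminal nitrogen with no group on it.

As drawn, from left to right, this step is a 1,3-dipolar cycloaddition of a diazo compound to an alkyne.

Partner A is `C=C[C:1](=[N+:4]=[N-:5])C(=O)OC`, which bears C1, N4 and N5, and partner B is `[CH:8]#[C:7]C(F)F`, which bears C7 and C8. Two bonds form, C1-C7 and N5-C8, and they close a five-membered ring. C1-N4 drops to a single bond and C7-C8 drops to a double bond.

The forecaster reasoned that the ester and vinyl groups would spread out the lone-pair character of C1 and make it a poorer nucleophile. It reasoned that the difluoromethyl group would make the alkyne somewhat electron-poor. It argued that weak frontier-orbital matching between an electron-poor dipole and an electron-poor alkyne should push the barrier up. At the saddle point, C1-C7 would be the leading bond. The forecaster thought that C1 would be the more nucleophilic end and, probably mistakenly, that C7 would be the more electrophilic alkyne carbon, though a fluoroalkyl group usually gives that role to the far carbon, here C8. In the forecaster's view, N5 should bond late. It expected a clear gap in length, with C1-C7 the shorter of the two forming bonds.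

Now the saddle point itself. The optimised structure has C1-C7 at 2.30 Å and N5-C8 at 2.14 Å at the transition state. The forecast of 2.25 Å for C1-C7 turned out 0.05 Å too short, which counts as a hit. For the nitrogen end, the forecast of 2.55 Å for N5-C8 turned out 0.41 Å too long. What moves there? The saddle point has a single imaginary frequency of 437i cm-1, and of the stretching of the two forming bonds in the imaginary mode, N5-C8 makes up 52%.

How far has each bond come? The bond orders are of Wiberg's kind, in the IAO basis and the charges are IAO charges, at B3LYP-D3(BJ)/def2-SVP. C1-C7 has covered 27% of the way to its product bond order at the transition state, and N5-C8 has covered 31% of the way to its product bond order. As for the balance between the two forming bonds, the blind forecast that C1-C7 would be further along than N5-C8 at the transition state does not hold: at the transition state, N5-C8 and C1-C7 are about equally far along. For the other bonds on the path the structure has C1-N4 with a bond order of 1.21 at the transition state, C7-C8 with a bond order of 2.50 and N4-N5 with a bond order of 2.28. This is an early transition state, and the path runs in one stage.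

Which partner gives electrons? Partner A has given up 0.08 e of charge at the transition state, and partner B has taken up 0.08 e of charge at the transition state. The gap from the HOMO of partner A to the LUMO of partner B at B3LYP-D3(BJ)/def2-SVP, 6.0 eV, is smaller than the gap from the HOMO of partner B to the LUMO of partner A at B3LYP-D3(BJ)/def2-SVP, 6.4 eV.

How high is the step? The level is ωB97X-D/def2-TZVP//B3LYP-D3(BJ)/def2-SVP in the gas phase, the energies are given in electronic energy and a barrier is counted from the separated molecules, unless something else is named. The calculation gives a barrier of 20.6 kcal/mol at ωB97X-D/def2-TZVP//B3LYP-D3(BJ)/def2-SVP in the gas phase, in electronic energy, above the separated molecules. The blind forecast of 20.0 kcal/mol for the barrier in electronic energy above the separated molecules at ωB97X-D/def2-TZVP//B3LYP-D3(BJ)/def2-SVP in the gas phase turned out 0.6 kcal/mol too low, which counts as a hit.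

What does bending each partner into shape cost? The electronic distortion energy of partner A at B3LYP-D3(BJ)/def2-SVP in the gas phase, 20.7 kcal/mol, is larger than that of partner B, 11.4 kcal/mol. The 20.7 kcal/mol of electronic energy to distort partner A, the 11.4 kcal/mol of electronic energy to distort partner B and the electronic interaction energy of -19.7 kcal/mol between them add up to the barrier of 12.4 kcal/mol in electronic energy above the separated molecules at B3LYP-D3(BJ)/def2-SVP in the gas phase.

Where does the step end? It ends with a -42.7 kcal/mol reaction energy at ωB97X-D/def2-TZVP//B3LYP-D3(BJ)/def2-SVP in the gas phase, in electronic energy, between the separate, relaxed molecules of the two sides.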